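What separates the barrier of the step `O=[N:7][N:9](O)[C:5](=O)[CH3:1]>>O=[N:7][CH3:1].O=[C:5]=[N:9]O` in two kinds of calculation on one set of geometries, and what allowance does its class give a next step? One bond has to be made, C1-N7, and two have to be broken, C1-C5 and N9-N7. The steps of its class are taken from two public data sets and computed anew: those in which the same pattern of bonds between the same elements forms, breaks and changes in order.

The reactant `[CH3:1][C:5](=O)[N:9](O)[N:7]=O` is a neutral open-chain molecule with no formal charge on any atom. C1 is a methyl carbon: it bears three hydrogens, and its one bond to a heavy atom goes to C5. C5 is a carbonyl carbon, which carries a doubly bonded oxygen and stands between C1 and N9. N9 is a nitrogen with three single bonds, to C5, to N7 and to a hydroxyl oxygen. N7 is the nitrogen of a nitroso group: besides its single bond to N9, it carries a doubly bonded oxygen. The reacting atoms therefore make up a chain, C1, C5, N9, N7, with C1 and N7 at its two ends and unbonded in the reactant. At the saddle point these reacting atoms form a ring of four atoms.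

The step gives two neutral molecules. In nitrosomethane `[CH3:1][N:7]=O`, C1 bears N7 in place of C5, and the new bond C1-N7 joins the methyl group to the nitroso group. In the hydroxy isocyanate `O=[C:5]=[N:9]O`, N9-C5 rises to a double bond, so C5 now bears two double bonds, one to its oxygen and one to N9, and N9 keeps its hydroxyl oxygen.

Electronic energies in the gas phase, barriers from the minimum at the reactant end of the path; both levels on geometries from B3LYP-D3(BJ)/def2-SVP. From B3LYP/def2-SVP to B3LYP-D3(BJ)/def2-SVP this step's barrier goes from 74.2 kcal/mol to 74.1 kcal/mol: by -0.1 kcal/mol. That move has a median of -0.7 kcal/mol in its class (48 steps computed alike) and runs from -1.4 kcal/mol to 0.0 kcal/mol in eight of ten: this step lies inside that span. A next step of this class computed alike: its barrier at B3LYP/def2-SVP plus the class's median, give or take 0.7 kcal/mol, is what to expect at B3LYP-D3(BJ)/def2-SVP: it held in eight of ten or more of these steps. This step's own sum, 73.5 kcal/mol, misses its barrier at B3LYP-D3(BJ)/def2-SVP by 0.6 kcal/mol: within the allowance; without the median added the miss is 0.1 kcal/mol; this step is itself among the 48 steps counted.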